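I start with the drawn structures. The carbene `[F:1][C:8][F:9]` has a carbon, C8, that carries two fluorine atoms, F1 and F9, and nothing else. The alkyne `[CH:2]#[C:4]C` has a triple bond between C2 and C4. C4 bears a methyl group. C2 bears a hydrogen. In the product `C[C:4]1=[CH:2][C:8]1([F:1])[F:9]` a three-membered ring is drawn. C8-C2 forms and C8-C4 forms in the same step. C2-C4 drops to a double bond. Both fluorine atoms stay on C8.

How high is the climb? The forecaster reasoned that the fluorine lone pairs feed the empty orbital on the carbene carbon and steady the carbene. It reasoned that this steadying should make the addition cost something real. The forecaster thought a triple bond should react more slowly than a double bond. The methyl group was expected to ease the approach slightly. For the reaction energy, the forecaster reasoned that two new carbon-carbon single bonds are paid for with one pi bond, so the step should release energy. It reasoned that the tight unsaturated ring and the surrendered fluorine support should take back part of that release.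

Now I need a convention before any energy: the level is ωB97M-V/def2-TZVP//B3LYP-D3(BJ)/def2-SVP in the gas phase and the energies are given in electronic energy, unless something else is named; a barrier is counted from the separated molecules. With that fixed, the calculation yields a 13.5 kcal/mol barrier in electronic energy above the separated molecules at ωB97M-V/def2-TZVP//B3LYP-D3(BJ)/def2-SVP in the gas phase. On the height of the climb, the blind forecast of 12.0 kcal/mol for the barrier in electronic energy above the separated molecules at ωB97M-V/def2-TZVP//B3LYP-D3(BJ)/def2-SVP in the gas phase was 1.5 kcal/mol too low, which counts as a hit. The product side comes next, with a reaction energy in electronic energy between the separate, relaxed molecules of the two sides at ωB97M-V/def2-TZVP//B3LYP-D3(BJ)/def2-SVP in the gas phase that comes to -49.7 kcal/mol. The blind forecast of -35.0 kcal/mol for the reaction energy in electronic energy between the separate, relaxed molecules of the two sides at ωB97M-V/def2-TZVP//B3LYP-D3(BJ)/def2-SVP in the gas phase was 14.7 kcal/mol too high.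

One saddle point, several numbers. I keep the geometries and change the level: with the saddle point and the minima on both sides kept as optimised at B3LYP-D3(BJ)/def2-SVP, the barrier in electronic energy above the separated molecules in the gas phase comes to 6.3 kcal/mol at B3LYP-D3(BJ)/def2-SVP, 8.6 kcal/mol at B3LYP-D3(BJ)/def2-TZVP, 10.3 kcal/mol at M06-2X/6-311+G(d,p), 6.3 kcal/mol at PBE0-D3(BJ)/def2-TZVP and 13.5 kcal/mol at ωB97M-V/def2-TZVP. I take the shifts one at a time. For the same functional, going from B3LYP-D3(BJ)/def2-SVP to B3LYP-D3(BJ)/def2-TZVP//B3LYP-D3(BJ)/def2-SVP, in electronic energy in the gas phase, raises the barrier, counted from the separated molecules, by 2.3 kcal/mol. Next functional: going from B3LYP-D3(BJ)/def2-SVP to M06-2X/6-311+G(d,p)//B3LYP-D3(BJ)/def2-SVP, in electronic energy in the gas phase, raises the barrier, counted from the separated molecules, by 4.0 kcal/mol. And the remaining one: going from B3LYP-D3(BJ)/def2-SVP to PBE0-D3(BJ)/def2-TZVP//B3LYP-D3(BJ)/def2-SVP, in electronic energy in the gas phase, moves the barrier, counted from the separated molecules, by 0.0 kcal/mol, which counts as about the same.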